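Groups at the reacting atoms, read off the drawing: `CC(=O)OC[C:7]([C-:2](S(C)(=O)=O)[N+:6](C)=[CH2:4])=[O:3]>>CC(=O)OC[C:7]1=[C:2](S(C)(=O)=O)[N:6](C)[CH2:4][O:3]1`. The step drawn here, read from left to right, is a ring closure of an acyl azomethine ylide to a 4-oxazoline. C2 carries the formal minus charge and has three neighbours: the methylsulfonyl group through its sulfur, N6, and the carbonyl carbon C7. N6 carries the formal plus charge, bears a methyl group and is double-bonded to C4, a methylene end with two hydrogens. C7 is double-bonded to O3 and also bears the acetoxymethyl group, a methylene linked through oxygen to an acetyl group. So the chain runs C4, N6, C2, C7, O3, with the methylene carbon at one end and the carbonyl oxygen at the other. One bond forms, C4-O3, and it joins those two ends. N6-C4 drops to a single bond, C7-O3 drops to a single bond, and C2-C7 rises to a double bond. The formal charges on C2 and N6 are gone in the product as drawn. New in it is a five-membered ring of O3, C4, N6, C2 and C7, with the ring double bond between C2 and C7: C4 now bears O3 and N6 beside its two hydrogens, O3 links C4 to C7 as a ring oxygen, and N6 has three single bonds. Barriers from the reactant at its lowest located minimum, in electronic energy, in the gas phase, on geometries optimised at B3LYP-D3(BJ)/def2-SVP. Between B3LYP-D3(BJ)/def2-SVP and ωB97M-V/def2-TZVP this step's barrier moves by -2.8 kcal/mol: from 5.9 kcal/mol to 3.1 kcal/mol. In its class the 55 steps computed alike have a median move of -2.0 kcal/mol; eight of ten moves range from -2.6 kcal/mol to -0.7 kcal/mol: this step lies under the lower end of that span. What carries over to a next step computed alike is the barrier at B3LYP-D3(BJ)/def2-SVP plus the class's median, with an allowance of 1.3 kcal/mol, as an estimate of the barrier at ωB97M-V/def2-TZVP: for eight of ten or more of the counted steps the allowance was enough. With nothing added this step's barriers at B3LYP-D3(BJ)/def2-SVP and at ωB97M-V/def2-TZVP lie 2.8 kcal/mol apart; the class's median added gives a sum of 3.9 kcal/mol, 0.8 kcal/mol away: within the allowance; that allowance is the span's longer side from the median: a step can lie beyond the end nearer the median and within the allowance. This step is one of the 55 steps counted.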